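We begin with what the forecaster could see: the two structures and the bonds that change. No number from the calculation reached it, so everything it wrote comes from the drawing. Let us put that drawing on the board: `C1[C@H]2C=C[C@@H]1[C@H](C2)[CH:1]=[O:4].C1[C:8](=[CH:11]CCC1)[N:10]1[C@H]([C:5]([OH:2])=O)CCC1>>C1C/[N+:10]([C@@H](C1)[C:5]([O-:2])=O)=[C:8]1\CCCC[C@@H:11]1[C@@H:1]([C@H]1C[C@H]2C[C@@H]1C=C2)[OH:4]`. The change drawn is an addition of a proline enamine to an aldehyde.

We read the labels. In the substrate, C1 is the aldehyde carbon and O4 its oxygen. The cyclohexanone proline enamine carries the double bond C8-C11, with N10 on C8, and its acid group holds H2 on O2. C1-C11 forms, O4-H2 forms and H2-O2 breaks. In the product, C8-C11 becomes single, N10-C8 turns into a double bond and O4-C1 drops to a single bond. N10 bears the positive charge there and O2 the negative one.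

Now the forecaster's thinking. The forecaster reasoned that charge separation in the gas phase would be very costly without a proton donor. It reasoned that the proton must go along with bond formation. The forecaster argued that O4 would be a much stronger base than the carboxylate. It expected H2 to be largely transferred at the transition state and shared with O2.

For the carbon-carbon bond, the forecaster judged that the enamine would be a strong donor and the acid-activated aldehyde a good acceptor. That should leave C1-C11 long at the transition state. The forecaster argued that the need for basicity at O4 would draw that bond inward.

For the barrier, the forecaster assumed that the contact from the acid to the aldehyde oxygen would be kept, so that little would be lost there. It thought that the branched bicyclic substituent and the substituted enamine carbon would add some cost. It expected further costs from lost enamine conjugation and from charge separation. The forecaster also expected a small entropic penalty from the tightening cyclic arrangement.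

Now we turn to the calculation. The source of the energies and coordinates is a neural network potential named OrbMol v2. Barriers start from the complex of both partners, in gas-phase free energy (298 K, 1 atm, low modes after Grimme).

We take the height of the step, and the reactants face a 14.3 kcal/mol barrier. The blind forecast of 14.0 kcal/mol for the barrier lies 0.3 kcal/mol under the calculated value. Next on the board comes a reaction energy of 0.2 kcal/mol, between the two end minima. One arrangement and conformer of the partners was followed, and a lower one is not ruled out.

We move to the geometry, where the forming carbon-carbon bond shows C1-C11 measuring 2.00 Å at the saddle point. The forecast of 1.95 Å for C1-C11 is 0.05 Å shorter than the calculated value. The new bond stands at a C1-C11 distance of 1.56 Å at the path's product end.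

GFN2-xTB provided the Wiberg bond orders. We write these up next, with a bond order of 0.40 for C1-C11 in the transition structure. Around C8 we find a bond order of 1.38 for C8-C11 and a bond order of 1.33 for N10-C8. The two carbon-oxygen bonds show a bond order of 1.49 for O4-C1 and a bond order of 1.23 for O2-C5. On the proton itself we have a bond order of 0.72 for H2-O2 and a bond order of 0.12 for O4-H2.

That leaves the proton's distances. The acid group shows H2-O2 measuring 0.98 Å at the path's reactant end, and then comes an H2-O2 distance of 1.01 Å in the transition structure. The hydroxyl group on the board reads an O4-H2 distance of 0.99 Å at the end of the path. Beside it we set an O4-H2 distance of 1.53 Å in the transition structure. The guess of 1.15 Å for O4-H2 is 0.38 Å shorter than the calculated value. The potential stands in for ωB97M-V in def2-TZVPD. The energy of the saddle point was lowered by three tenths of a kcal/mol, a correction fitted to DFT on related steps.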